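`[CH:2]#[N+:3][O-:8].[CH2:1]=[S:7]>>[CH:2]1=[N:3][O:8][CH2:1][S:7]1`

`[CH:2]#[N+:3][O-:8].CC[CH:1]=[S:7]>>CC[C@@H:1]1[O:8][N:3]=[CH:2][S:7]1`

The pair shown is made of two reactions of a single class: each time, from left to right as drawn, a 1,3-dipolar cycloaddition of a nitrile oxide to a thiocarbonyl group.

One hydrogen on C1 of the hydrogen member is an ethyl group in the ethyl member; that is the single change between the two reactions. On the left-hand side of each stand two separate molecules: the nitrile oxide, with C2 triple-bonded to N3, N3 carrying a formal plus charge and O8 a formal minus charge; and the thiocarbonyl partner, with C1 double-bonded to S7. On the right-hand side of each stands one neutral molecule, a five-membered ring running C2, N3, O8, C1, S7. The right-hand side has two bonds that the left-hand side lacks: C2-S7 forms and O8-C1 forms. No bond is lost outright: C2-N3 drops to a double bond and S7-C1 drops to a single bond. On both sides the ethyl group stands directly on C1, an atom whose bonds change: on the left at the thiocarbonyl carbon, on the right at the ring carbon between O8 and S7.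

One definition serves both members: right-hand side less left-hand side, taken between the separate, relaxed molecules of the two sides; which member has the lower, that is the more negative, reaction energy is said only for differences above 1.0 kcal/mol; only the level changes; the reaction energies stay electronic and in the gas phase; the same structures, those optimised at B3LYP-D3(BJ)/def2-SVP, are used at both levels. At B3LYP/def2-SVP the reaction energy of the hydrogen member is -39.2 kcal/mol and that of the ethyl member -37.3 kcal/mol: a difference of 1.9 kcal/mol, and the hydrogen member lies lower. The reaction energies at B3LYP-D3(BJ)/def2-SVP are -43.0 kcal/mol (the hydrogen member) and -43.0 kcal/mol (the ethyl member), one and the same value to the tenth: no lower member is named. The difference, the ethyl member's reaction energy less the hydrogen member's, is what a formal exchange would cost or give: the ethyl member's reaction forwards together with the hydrogen member's backwards. As the level changes, the hydrogen member's reaction energy shifts by -3.8 kcal/mol, the ethyl member's by -5.7 kcal/mol: the difference goes from +1.9 kcal/mol to 0.0 kcal/mol, a change of 1.9 kcal/mol. From 59 reactions of this class 83 pairs were formed and counted: a pair's difference changes by a median of 1.2 kcal/mol, against 6.5 kcal/mol for a reaction energy alone, both as sizes; in eight pairs out of ten the change is 1.5 kcal/mol or less; 66 pairs can be ranked at B3LYP/def2-SVP, and at B3LYP-D3(BJ)/def2-SVP the ranking is unchanged in 51, reversed in none and lost, as too close, in 15; this pair is one of the pairs counted for the class. Given a further pair from this class, estimate the difference at B3LYP-D3(BJ)/def2-SVP by the one at B3LYP/def2-SVP; eight times out of ten the two lie within 1.5 kcal/mol; of the 66 ranked pairs the ranking survives in 51; for a single reaction energy the median shift is 6.5 kcal/mol: at least twice a difference's 1.2 kcal/mol; the accuracy of either level is not what these counts test. Carried over unchanged, this pair's difference would be off by 1.9 kcal/mol, outside the 1.5 kcal/mol allowed; and a ranking is possible at B3LYP/def2-SVP (the hydrogen member lower) but not at B3LYP-D3(BJ)/def2-SVP.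

How often such an estimate holds was counted on some computed cases of the class; for further cases it may hold less often.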